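In `CC[C@H:7]([CH:8]=[CH2:6])[N+:3](C)(C)[O-:1]>>CC/[CH:7]=[CH:8]/[CH2:6][O:1][N:3](C)C`, the bond C6-O1 has to be made and the bond C7-N3 has to be broken. As drawn, from left to right, this step is a [2,3]-Meisenheimer rearrangement of an allylic amine oxide. The reactant is a neutral molecule with separated formal charges: N3 carries a positive charge and two methyl groups, and O1, bound to N3 alone, carries the negative charge. C7 is a stereocentre bearing N3, an ethyl group, one hydrogen and a vinyl group, in which C8 is double-bonded to the terminal methylene carbon C6. Across the vinyl group, C6-C8 drops to a single bond and C8-C7 rises to a double bond. In the product, C6 is a methylene carbon bearing O1, C7 is an alkene carbon with the ethyl group and one hydrogen, the new double bond is drawn trans, and N3 and O1 are uncharged. Both barriers start from the reactant at its lowest located minimum; B3LYP-D3(BJ)/def2-SVP, gas phase, is the level of geometries, harmonic frequencies and energies alike; in this class one molecule passes through the saddle point. No vibration is ever at rest; what all of them keep at absolute zero is the zero-point energy, and its change enters the barrier. With zero-point energy the barrier of this step reads 9.3 kcal/mol, in electronic energy 10.6 kcal/mol: they differ by the correction, -1.3 kcal/mol. 91 of this class's steps give a median correction of -1.5 kcal/mol; their middle four fifths span -1.9 kcal/mol to -0.9 kcal/mol; the step told here lies inside that range. For a further step of the class: its electronic barrier less 1.5 kcal/mol, margin 0.6 kcal/mol: enough in at least four of five counted steps. Checked on this step itself: 9.1 kcal/mol from the rule, 9.3 kcal/mol from the calculation, a distance of 0.2 kcal/mol, inside the margin. On the same geometries the more reliable ωB97M-V/def2-TZVP gives this step an electronic barrier of 21.1 kcal/mol.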